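Which bonds change between the labelled atoms in `C=C[C:1]#[N+:8][O-:4].FC(F)(F)Oc1ccc([C:6]#[N:7])cc1>>C=C[c:1]1[n:8][o:4][c:6](-c2ccc(OC(F)(F)F)cc2)[n:7]1`, and what does each reacting atom bear in this step?

The step drawn here, read from left to right, is a 1,3-dipolar cycloaddition of a nitrile oxide to a nitrile.

Two bonds have to be made, C1-N7 and O4-C6, and no drawn bond has to be broken outright. C1-N8 and N7-C6 are each drawn as triple bonds on the left and as double bonds on the right. N8-O4 is drawn as a single bond on both sides.

The molecule on the left is a nitrile oxide, a chain of three reacting atoms. C1 stands at one end and bears a vinyl group. N8 stands in the middle, joined to C1 by the triple bond, and bears a formal positive charge. O4 stands at the other end, singly bonded to N8, and bears a formal negative charge.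

Its partner is a benzonitrile with a trifluoromethoxy group on the ring carbon para to the cyano group. The cyano group is the reacting unit: C6 is bonded to the benzene ring, and N7 is the terminal atom, with no substituent.

The labels pair the ends of the two units: N7 bonds to C1, and C6 bonds to O4. At the saddle point, the reacting atoms C1, N8, O4, C6 and N7 form a ring of five atoms.

The product holds a new five-membered oxadiazole ring, closed by C1-N7 and O4-C6, and it carries no formal charges. On this ring, C1 bears the vinyl group and C6 bears the trifluoromethoxyphenyl group.

In this class two molecules meet at the saddle point; level, geometries and harmonic frequencies: B3LYP-D3(BJ)/def2-SVP, gas phase; both barriers count from the separated molecules.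

The energy that vibrations keep at absolute zero, the zero-point energy, differs between starting point and saddle point: that difference is added.

8.3 kcal/mol in electronic energy, 9.0 kcal/mol with zero-point energy: a correction of +0.7 kcal/mol.

Over 56 counted reactions of the class: a median of +0.7 kcal/mol, +0.4 kcal/mol to +1.2 kcal/mol for four in five.

A margin of 0.5 kcal/mol around the electronic barrier plus 0.7 kcal/mol took in at least four in five of these reactions: keep it for a further reaction.

For this reaction the sum is 9.0 kcal/mol, the computed barrier 9.0 kcal/mol: a gap of 0.0 kcal/mol, inside the margin.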